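The bonds to be made and broken stand in `[H]/N=[CH:7]\[C:8](=C)C.O[OH:9]>>C=[CH:8]C.[H]/N=[CH:7]\[O:9]O`: C8-H9 forms, C7-O9 forms, O9-H9 breaks and C8-C7 breaks. Sorted by what happens to the bonds, this step stands with steps that start from two molecules, from a public data set, recomputed at one level, in which likewise a carbon-hydrogen bond forms, a carbon-oxygen bond forms, a carbon-carbon bond breaks and a hydrogen-oxygen bond breaks. Membership goes by the changing bonds and by which of them share an atom, not by what else the molecules bear; the largest member has 10 non-hydrogen atoms.

One reactant, `[H]/N=[CH:7]\[C:8](=C)C`, is a short carbon chain that ends in an imine. C7 bears one hydrogen and a double bond to a nitrogen that carries its own hydrogen, and its remaining bond goes to C8. C8 is the branching carbon of the chain: it bears a methyl group and a double bond to a methylene end. The other reactant, `O[OH:9]`, is hydrogen peroxide, a chain of two oxygen atoms with a hydrogen on each. O9 is one of these oxygen atoms and H9 is the hydrogen on it. No atom of either reactant bears a formal charge.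

The four changes lie on four atoms, C7, C8, H9 and O9, which at the saddle point form a ring of four atoms. The products are propene, `C=[CH:8]C`, whose C8 now bears the former H9 in the place of C7, and `[H]/N=[CH:7]\[O:9]O`, whose C7 now bears O9 in the place of C8, with the second oxygen and its hydrogen on O9.

Measured from the separated molecules, the two barriers share one level, B3LYP-D3(BJ)/def2-SVP, which also gave geometries and harmonic frequencies; each gas counts as ideal, 1 atm, 298.15 K; in this class two molecules meet at the saddle point. Three terms lead from the electronic barrier to the free energy of activation: zero-point energy, thermal enthalpy, and minus the temperature times the entropy, each as a change. +6.0 kcal/mol: that is the correction of this step, whose barrier is 71.1 kcal/mol in electronic energy and 77.1 kcal/mol in free energy. By itself the entropy term is +10.1 kcal/mol: two molecules that moved freely are one unit at the saddle point, and that motion is now vibration. Counted over 66 of the class's steps, the correction has a median of +7.8 kcal/mol; the middle four fifths reach from +6.5 kcal/mol to +9.8 kcal/mol; the step told here lies under that range. With 7.8 kcal/mol added, the electronic barrier met the barrier in free energy within 2.0 kcal/mol in at least four of five counted steps; the same serves for a further step of the class. Checked on this step itself: 78.9 kcal/mol from the rule, 77.1 kcal/mol from the calculation, a distance of 1.8 kcal/mol, inside the margin; the margin is the greater distance from the median to an end of the range, so a step past the end nearer the median may still fall inside it.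

How often such an estimate holds was counted on some computed cases of the class; for further cases it may hold less often.

B3LYP-D3(BJ)/def2-SVP puts this step's electronic barrier too low: on the same geometries ωB97M-V/def2-TZVP gives 80.8 kcal/mol.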